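What does it take to join these two molecules into one ring, and do both new bonds arrive in a single event? The step as drawn is `C[C:2](C)=[S+:1][O-:9].CC(=O)OCC[C:8]#[CH:5]>>CC(=O)OCC[C:8]1=[CH:5][C:2](C)(C)[S:1][O:9]1`. The step drawn here, read from left to right, is a 1,3-dipolar cycloaddition of a sulfine (a thiocarbonyl oxide) to an alkyne. Partner A is `C[C:2](C)=[S+:1][O-:9]`, which bears S1, C2 and O9, and partner B is `[CH:5]#[C:8]CCOC(C)=O`, which bears C5 and C8.

Start with the drawing. C2 carries two methyl groups and is double-bonded to S1, which bears the formal positive charge, while O9 on S1 bears the negative one. In the alkyne, C5 is the terminal carbon and carries hydrogen. C8 carries the chain, and two methylene groups separate it from the ester oxygen. The ester group therefore stands on neither reacting atom. In the product, C2 is joined to C5 and O9 to C8, so a ring of five atoms closes: S1, C2, C5, C8 and O9. Two bonds form, C2-C5 and O9-C8. C2-S1 drops to a single bond, and the triple bond C5-C8 becomes a double bond.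

Must one look for an intermediate between the two ends? In the calculation, along the path the bonds change in one stage. That leaves the shape of the saddle point to be established, and two measures are needed for it. Here, by bond order is meant the Wiberg bond order in the IAO basis, by charge the IAO charge, at B3LYP-D3(BJ)/def2-SVP.

How far apart do the reacting atoms still stand? The optimised saddle point has 2.14 Å for C2-C5 and 2.29 Å for O9-C8 at the transition state. For comparison, the finished ring has C2-C5 at 1.51 Å at the product end of the path and O9-C8 at 1.37 Å. A distance alone leaves the degree of bonding open. What do the bond orders say? The same structure carries a C2-C5 bond order of 0.38 at the transition state and an O9-C8 bond order of 0.24. Measured against the whole change, C2-C5 stands at 38% of its change in bond order, and O9-C8 stands at 23% of its change in bond order. Along the path O9-C8 lags behind C2-C5. On average the two forming bonds stand at 30% of their change in bond order at the transition state. This is an early transition state.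

Which partner gives electrons on the way there? Partner B has given up 0.04 e of charge at the transition state, and partner A has taken up 0.04 e of charge at the transition state.

Now the price, and a sceptic will ask how much of it depends on the method. For the energies, energies are given in free energy (low modes after Grimme, 1 M) at ωB97X-D/def2-TZVP//B3LYP-D3(BJ)/def2-SVP in the gas phase and a barrier is counted from the separated molecules, unless something else is named. In the calculation, with the saddle point and the minima on both sides kept as optimised at B3LYP-D3(BJ)/def2-SVP, the barrier in free energy (low modes after Grimme, 1 M) above the separated molecules in the gas phase comes to 24.4 kcal/mol at B3LYP-D3(BJ)/def2-SVP, 33.9 kcal/mol at PBE0-D3(BJ)/def2-TZVP, 34.5 kcal/mol at ωB97X-D/6-311+G(d,p), 30.4 kcal/mol at ωB97X-D/def2-SVP and 40.2 kcal/mol at ωB97X-D/def2-TZVP.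

What does it cost to bend each partner into shape, and how much of that is paid back once they interact? The 16.7 kcal/mol of electronic energy to distort partner A, the 12.3 kcal/mol of electronic energy to distort partner B and the electronic interaction energy of -18.3 kcal/mol between them add up to the barrier of 10.7 kcal/mol in electronic energy above the separated molecules at B3LYP-D3(BJ)/def2-SVP in the gas phase.

Where does the step end? The step closes with a -29.5 kcal/mol reaction energy in free energy (low modes after Grimme, 1 M) between the separate, relaxed molecules of the two sides at ωB97X-D/def2-TZVP//B3LYP-D3(BJ)/def2-SVP in the gas phase.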